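`COC(=O)C[S@@:4](=O)[O:8][CH2:2][CH:7]=[CH2:5]`

The sulfur S4 of the sulfinate carries three partners as drawn: an oxygen drawn double, a methylene that leads on to a methyl ester, and O8, a singly bonded oxygen that holds the allyl chain through its methylene carbon C2: `COC(=O)C[S@@:4](=O)[O:8][CH2:2][CH:7]=[CH2:5]>>COC(=O)C[S@:4](=O)([CH2:5][CH:7]=[CH2:2])=[O:8]`. As drawn, from left to right, this step is a [2,3] rearrangement of an allyl sulfinate to an allyl sulfone. The chain runs from C2 to the methine carbon C7 and on to the terminal alkene carbon C5, which bears two hydrogens. In the step, the new bond C5-S4 forms, joining the alkene end of the chain to sulfur. The C2-O8 bond breaks, and C2 becomes the new alkene end. C7-C2 rises to a double bond, C5-C7 drops to a single bond, and O8-S4 rises to a double bond. In the sulfone, S4 carries four partners: two oxygens drawn double, the methylene of the ester side and C5. At the saddle point the reacting atoms form a ring of five atoms. The level is B3LYP-D3(BJ)/def2-SVP throughout, and the kind of energy is electronic; the zero of every barrier is the reactant at its lowest located minimum; a solvent model enters by single points alone, on the geometries optimised in the gas phase. This step's barrier is 35.4 kcal/mol in the gas phase and 33.5 kcal/mol in a conductor-like polarizable continuum model of toluene; the shift with the change of medium is -1.9 kcal/mol. With 96 steps of this class counted, this change of medium moves the barrier by -1.7 kcal/mol in the median; -2.4 kcal/mol to -1.4 kcal/mol covers eight of ten steps; this step is one of the counted; it lies within that span. Where a further step of this class comes in, take 1.7 kcal/mol off its barrier in the gas phase to estimate the one in the conductor-like model of toluene, the margin being 0.7 kcal/mol, the farthest that the span runs from its median; that margin is on the change of medium alone. Worked through for this step, 35.4 kcal/mol less 1.7 kcal/mol equals 33.7 kcal/mol; computed in the conductor-like model of toluene, the barrier is 33.5 kcal/mol; the gap, 0.2 kcal/mol, lies inside the margin; had nothing been taken off, 1.9 kcal/mol would lie between the two.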